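Let me read the groups first: the step as drawn is `C[N:2](C)/[N:4]=[C:5](/N)[C:1](=O)O>>C[N:2](C)[C:1](=O)O.N[C:5]#[N:4]`. N2 carries two methyl groups and is bonded to N4. N4 is double-bonded to C5. C5 bears an amino group and the carboxyl carbon C1. C1 holds a carbonyl oxygen and a hydroxyl group. That is one molecule on the left and two on the right.

I check the right side. One molecule has N2 bonded to C1, with both methyl groups on N2 and both oxygens on C1. The other has C5 with its amino group and a triple bond to N4. The amino group on C5 is drawn the same on both sides. The hydroxyl group on C1 is drawn the same on both sides. No hydrogen moves in this step. Neither methyl group is on my list of changes.

Now I write that list. N2-C1 forms. C1-C5 breaks. N2-N4 breaks. C5-N4 is drawn double on the left and triple on the right. That is one bond formed and two broken. The reacting atoms N2, C1, C5 and N4 make a ring of four atoms at the transition state. I keep that ring in mind.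

Next I take up a forecast made from the structures alone. The forecaster reasoned that the four-center arrangement would push the barrier up. It reasoned that the loss of a carbon-carbon bond would push the same way. It reasoned that the weak nitrogen-nitrogen bond and the new triple bond would pull the barrier back. The forecaster thought the lone pair of N2 would make it a competent nucleophile. It thought the two oxygens would make C1 electrophilic. It reasoned that the carbonyl oxygen would soak up the arriving electrons. The amino group on C5 was thought to push electron density toward N4. That push should help eject the carboxyl carbon from C5. N2-C1 should shorten before N2-N4 stretches appreciably. The breaking of N2-N4 and C1-C5 should come on the far side of the saddle. The forecaster expected two distinguishable stages along the path. It expected a central transition state.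

Now I walk the path from the reactant end. The level is B3LYP-D3(BJ)/def2-SVP in the gas phase and the energies are given in electronic energy, unless something else is named; a barrier is counted from the minimum at the reactant end of the path. Bond orders are Wiberg bond orders in the IAO basis.

I want the three changing bonds at the start of the stretch. The gap between N2 and C1 is what I watch, with C1-C5 and N2-N4 beside it. At 1% of the stretch of the path in which the bonds change the electronic energy at B3LYP-D3(BJ)/def2-SVP in the gas phase is 9.0 kcal/mol above the minimum at the reactant end of the path, with N2-C1 at 2.12 Å (bond order 0.20), C1-C5 at 1.52 Å (0.89), N2-N4 at 1.46 Å (0.96).

Where does the transition state lie? The transition state lies at 76% of the stretch of the path in which the bonds change. I look at the same three bonds at that point. At 76% of the stretch of the path in which the bonds change the electronic energy at B3LYP-D3(BJ)/def2-SVP in the gas phase is 53.8 kcal/mol above the minimum at the reactant end of the path, with N2-C1 at 1.54 Å (bond order 0.81), C1-C5 at 1.75 Å (0.55), N2-N4 at 2.11 Å (0.40). The point at 76% of that stretch is not the path's end: its energy stands 83.1 kcal/mol above the minimum at the product end of the path. Overall the step has a -29.3 kcal/mol reaction energy in electronic energy between the minima at the two ends of the path at B3LYP-D3(BJ)/def2-SVP in the gas phase.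

How high is that saddle? The calculation gives a barrier of 53.8 kcal/mol in electronic energy above the minimum at the reactant end of the path at B3LYP-D3(BJ)/def2-SVP in the gas phase. Beside it stands a barrier of 59.1 kcal/mol in electronic energy above the minimum at the reactant end of the path at ωB97M-V/def2-TZVP//B3LYP-D3(BJ)/def2-SVP in the gas phase. On the number itself: the blind forecast of 45.0 kcal/mol for the barrier in electronic energy above the minimum at the reactant end of the path at B3LYP-D3(BJ)/def2-SVP in the gas phase lies 8.8 kcal/mol under the calculated value.

Which bonds stand where at the saddle? I set C1-C5 against the other two. N2-C1 is further along than C1-C5 at the transition state. N2-N4 is further along than C1-C5 at the transition state. The blind forecast that the transition state would be central holds: judged by how far the bond changes have come, the transition state is central.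

Do the bonds change together or one after the other? I take each bond in turn. N2-C1 reaches half of its change at 56% of the stretch of the path in which the bonds change. C1-C5 reaches half of its change at 79% of that stretch. N2-N4 reaches half of its change at 73% of that stretch. The forecast that N2-N4 would break on the far side of the saddle does not hold: that bond is already more than half broken at the saddle. The blind forecast that N2-C1 would change before N2-N4 along the path has the numbers leaning in its favor: they put N2-C1 ahead, though not by enough on every measure for a firm call.

What of the stages along the path? The forecast that the path would run in two stages does not hold: the path has a single stage.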